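Frontier orbital energies are the natural entry to this case, and they belong to two molecules: partner A is `[O-:9][N+:4]#[C:1]c1cccs1`, which bears C1, N4 and O9, and partner B is `C[C:3]#[C:8]C=O`, which bears C3 and C8. For partner A the calculation places the HOMO of partner A at -6.3 eV at B3LYP-D3(BJ)/def2-SVP and the LUMO of partner A at -1.7 eV at B3LYP-D3(BJ)/def2-SVP. Partner B has the HOMO of partner B at -7.4 eV at B3LYP-D3(BJ)/def2-SVP and the LUMO of partner B at -1.8 eV at B3LYP-D3(BJ)/def2-SVP. Which pairing of an occupied with an empty orbital lies closer? The gap from the HOMO of partner B to the LUMO of partner A at B3LYP-D3(BJ)/def2-SVP, 5.6 eV, is larger than the gap from the HOMO of partner A to the LUMO of partner B at B3LYP-D3(BJ)/def2-SVP, 4.5 eV.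

The step as drawn is `c1csc([C:1]#[N+:4][O-:9])c1.C[C:3]#[C:8]C=O>>C[c:3]1[o:9][n:4][c:1](-c2cccs2)[c:8]1C=O`. The step drawn here, read from left to right, is a 1,3-dipolar cycloaddition of a nitrile oxide to an alkyne. In partner A, C1 carries a thiophene ring and is bonded to N4, which in turn is bonded to O9. In partner B, a triple bond joins C3, which carries a methyl group, to C8, which carries a formyl group. Two bonds have to form, C1-C8 and O9-C3, and they close a ring of five atoms: C3, O9, N4, C1 and C8. Two questions are open from the drawing. How far has each new bond come at the transition state, and where on the path does that point lie?

The saddle point shows lengths of 2.31 Å for C1-C8 and 2.17 Å for O9-C3 at the transition state. The finished ring has C1-C8 measuring 1.46 Å at the product end of the path and O9-C3 measuring 1.33 Å. How much of the new bonding exists at the saddle point? The bond orders are of Wiberg's kind, in the IAO basis and the charges are IAO charges, at B3LYP-D3(BJ)/def2-SVP. The bond order of C1-C8 at the transition state, 0.22, and that of O9-C3, 0.24, are about the same. C1-C8 has made 19% of its change in bond order at the transition state, and O9-C3 has made 20% of its change in bond order. O9-C3 and C1-C8 are about equally far along at the transition state, with a synchronicity of 0.98 at the transition state. And the bonds of the partners themselves? The saddle point carries a bond order of 1.39 for N4-O9 at the transition state, a bond order of 2.08 for C1-N4 and a bond order of 2.43 for C8-C3. As for its place on the path, the transition state is early, and the path runs in one stage.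

How high is the climb to this point? Unless something else is named, barriers are counted from the complex of the two partners and given in electronic energy, in the gas phase, at M06-2X/def2-TZVP//B3LYP-D3(BJ)/def2-SVP. The calculation arrives at a barrier that comes to 19.9 kcal/mol in electronic energy above the complex of the two partners at M06-2X/def2-TZVP//B3LYP-D3(BJ)/def2-SVP in the gas phase. Does a continuum medium move the barrier? At B3LYP-D3(BJ)/def2-SVP, in electronic energy, the SMD (solvation model based on density) continuum model of acetonitrile in place of the gas phase moves the barrier, counted from the complex of the two partners, by 0.1 kcal/mol: the two values count as about the same. Where does the step end? The path closes with a -77.0 kcal/mol reaction energy in electronic energy between the minima at the two ends of the path at M06-2X/def2-TZVP//B3LYP-D3(BJ)/def2-SVP in the gas phase.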